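`C[C:9](=[CH2:5])[CH2:7][S@:6](C)=[N:1]C(=O)c1ccco1`

I make molecules for a living, so I start with what the drawing tells me. Sulfur S6 carries three things: a plain methyl group, a double bond to nitrogen N1, and the methylene carbon C7. That nitrogen in turn carries an acyl group, a carbonyl attached to a five-membered furan ring. C7 is bonded to C9, and C9 bears a methyl group and a double bond to the terminal methylene carbon C5. The step as drawn is `C[C:9](=[CH2:5])[CH2:7][S@:6](C)=[N:1]C(=O)c1ccco1>>C[C:9]([CH2:5][N:1](C(=O)c1ccco1)[S:6]C)=[CH2:7]`.

Reading from left to right, the drawing asks for one new bond and one broken bond. C5-N1 is the new bond, and C7-S6 breaks. The carbon chain changes as well: C5-C9 drops to a single bond, and C9-C7 rises to a double bond. In the product, N1 bears the acyl group, S6 and the methylene carbon C5. S6 ends with two bonds, one to its methyl group and one to N1. Reactant and product contain the same atoms. As drawn, from left to right, this step is a [2,3] rearrangement of an allyl sulfilimine to an N-allyl sulfenamide.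

Now for the numbers a chemist wants from a step like this. The saddle point and the minima on both sides were optimised at B3LYP-D3(BJ)/def2-SVP in the gas phase, and the other levels here are single points on those structures. How high is the barrier from the reactant to that saddle point? What reaction energy separates the two ends of the step? And how far does the barrier differ from level to level on these same structures?

Unless something else is named, barriers are counted from the reactant at its lowest located minimum and given in electronic energy, in the gas phase, at B3LYP-D3(BJ)/def2-SVP. The calculation on the optimised structures arrives at a barrier that comes to 12.9 kcal/mol in electronic energy above the reactant at its lowest located minimum at B3LYP-D3(BJ)/def2-SVP in the gas phase. The first single point on those structures gives a barrier that comes to 15.5 kcal/mol in electronic energy above the reactant at its lowest located minimum at B3LYP/6-31G(d)//B3LYP-D3(BJ)/def2-SVP in the gas phase. A second single point returns a barrier that comes to 13.0 kcal/mol in electronic energy above the reactant at its lowest located minimum at B3LYP-D3(BJ)/6-31G(d)//B3LYP-D3(BJ)/def2-SVP in the gas phase. A third one yields a barrier that comes to 19.1 kcal/mol in electronic energy above the reactant at its lowest located minimum at M06-2X/6-31G(d)//B3LYP-D3(BJ)/def2-SVP in the gas phase. The fourth yields a barrier that comes to 21.0 kcal/mol in electronic energy above the reactant at its lowest located minimum at ωB97X-D/6-311+G(d,p)//B3LYP-D3(BJ)/def2-SVP in the gas phase.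

Now the product end of the step. For the step as a whole, the optimised structures have a reaction energy that comes to -25.3 kcal/mol in electronic energy between the reactant and the product, each at its lowest located minimum at B3LYP-D3(BJ)/def2-SVP in the gas phase. The first single point has a reaction energy that comes to -22.1 kcal/mol in electronic energy between the reactant and the product, each at its lowest located minimum at B3LYP/6-31G(d)//B3LYP-D3(BJ)/def2-SVP in the gas phase. The second returns a reaction energy that comes to -22.6 kcal/mol in electronic energy between the reactant and the product, each at its lowest located minimum at B3LYP-D3(BJ)/6-31G(d)//B3LYP-D3(BJ)/def2-SVP in the gas phase. The third gives a reaction energy that comes to -25.0 kcal/mol in electronic energy between the reactant and the product, each at its lowest located minimum at M06-2X/6-31G(d)//B3LYP-D3(BJ)/def2-SVP in the gas phase. The fourth yields a reaction energy that comes to -21.7 kcal/mol in electronic energy between the reactant and the product, each at its lowest located minimum at ωB97X-D/6-311+G(d,p)//B3LYP-D3(BJ)/def2-SVP in the gas phase.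

Back to the barrier, and to the gap between each single point and the level of the optimisation. Taking the single points in the same order, from B3LYP-D3(BJ)/def2-SVP to B3LYP/6-31G(d)//B3LYP-D3(BJ)/def2-SVP the barrier, counted from the reactant at its lowest located minimum, rises by 2.6 kcal/mol; both barriers are in electronic energy in the gas phase. For the second, from B3LYP-D3(BJ)/def2-SVP to B3LYP-D3(BJ)/6-31G(d)//B3LYP-D3(BJ)/def2-SVP the barrier, counted from the reactant at its lowest located minimum, moves by 0.1 kcal/mol: the two values count as about the same; both barriers are in electronic energy in the gas phase. For the third, from B3LYP-D3(BJ)/def2-SVP to M06-2X/6-31G(d)//B3LYP-D3(BJ)/def2-SVP the barrier, counted from the reactant at its lowest located minimum, rises by 6.2 kcal/mol; both barriers are in electronic energy in the gas phase. And for the fourth, from B3LYP-D3(BJ)/def2-SVP to ωB97X-D/6-311+G(d,p)//B3LYP-D3(BJ)/def2-SVP the barrier, counted from the reactant at its lowest located minimum, rises by 8.1 kcal/mol; both barriers are in electronic energy in the gas phase.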